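How high is the barrier of this step, and what does that number depend on?

Look at the drawing first: `C=C/[CH:2]=[N+:6](/C)[O-:7].CCOC(=O)C[C:8]#[CH:1]>>C=C[C@@H:2]1[N:6](C)[O:7][CH:1]=[C:8]1CC(=O)OCC`. C2 carries a vinyl group and is double-bonded to N6. N6 carries a methyl group and O7, which bears the negative charge. On the other partner, C8 carries a methylene group that leads to the ester group, and C1 is the terminal carbon with its hydrogen. The new bonds are C2-C8 and O7-C1, C2-N6 drops to a single bond, and C1-C8 drops from a triple to a double bond. The product holds a five-membered ring.

As drawn, from left to right, this step is a 1,3-dipolar cycloaddition of a nitrone to an alkyne.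

The forecaster reasoned that the vinyl group should stabilise the reactant and that part of this delocalization would be lost on the way to the transition state. The forecaster judged the alkyne essentially unactivated because its ester group sits one carbon away. It also expected a cost for bending the linear alkyne. The forecaster expected a downhill step because pi bonds would give way to single bonds in the new ring.

Now to the energies. The setting, unless another is named: electronic energy, ωB97M-V/def2-TZVP//B3LYP-D3(BJ)/def2-SVP, the gas phase, with a barrier measured from the separated molecules. The calculation gives a barrier of 11.8 kcal/mol in electronic energy above the separated molecules at ωB97M-V/def2-TZVP//B3LYP-D3(BJ)/def2-SVP in the gas phase. The blind forecast of 17.0 kcal/mol for the barrier in electronic energy above the separated molecules at ωB97M-V/def2-TZVP//B3LYP-D3(BJ)/def2-SVP in the gas phase proved 5.2 kcal/mol too high.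

Next comes the starting point of the count. The two partners can also sit together as a complex, and counting from there yields a barrier of 19.9 kcal/mol in electronic energy above the complex of the two partners at ωB97M-V/def2-TZVP//B3LYP-D3(BJ)/def2-SVP in the gas phase. The gap between the two zeros can also be read at the level of the geometries. Counted from the complex of the two partners the barrier in electronic energy at B3LYP-D3(BJ)/def2-SVP in the gas phase is 10.7 kcal/mol higher than counted from the separated molecules. The depth of the complex is no sharp number here: in a double-zeta basis close partners borrow each other's basis functions, and that lowers both the complex and the transition state by a few kcal/mol against the separated molecules.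

Now keep the structures and change the method. Level after level on the same structures (the saddle point and the minima on both sides, from B3LYP-D3(BJ)/def2-SVP), the barrier in electronic energy above the separated molecules in the gas phase reads 7.4 kcal/mol at B3LYP-D3(BJ)/def2-SVP, 15.9 kcal/mol at B3LYP/6-31G(d), 6.6 kcal/mol at B3LYP-D3(BJ)/6-31G(d), 8.0 kcal/mol at M06-2X/6-31G(d) and 11.8 kcal/mol at ωB97M-V/def2-TZVP. Each of three levels can be set against the level of the geometries. Going from B3LYP-D3(BJ)/def2-SVP to B3LYP/6-31G(d)//B3LYP-D3(BJ)/def2-SVP, in electronic energy in the gas phase, raises the barrier, counted from the separated molecules, by 8.5 kcal/mol. Going from B3LYP-D3(BJ)/def2-SVP to B3LYP-D3(BJ)/6-31G(d)//B3LYP-D3(BJ)/def2-SVP, in electronic energy in the gas phase, moves the barrier, counted from the separated molecules, by 0.8 kcal/mol: the two values count as about the same. Going from B3LYP-D3(BJ)/def2-SVP to M06-2X/6-31G(d)//B3LYP-D3(BJ)/def2-SVP, in electronic energy in the gas phase, moves the barrier, counted from the separated molecules, by 0.6 kcal/mol: the two values count as about the same.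

The medium comes last, with two continuum models for each of two solvents. At B3LYP-D3(BJ)/def2-SVP, in electronic energy, a conductor-like polarizable continuum model of acetonitrile in place of the gas phase raises the barrier, counted from the separated molecules, by 6.2 kcal/mol, and at B3LYP-D3(BJ)/def2-SVP, in electronic energy, the SMD (solvation model based on density) continuum model of acetonitrile in place of the gas phase raises the barrier, counted from the separated molecules, by 6.0 kcal/mol. The second solvent gives its own pair: at B3LYP-D3(BJ)/def2-SVP, in electronic energy, a conductor-like polarizable continuum model of toluene in place of the gas phase raises the barrier, counted from the separated molecules, by 3.4 kcal/mol, and at B3LYP-D3(BJ)/def2-SVP, in electronic energy, the SMD (solvation model based on density) continuum model of toluene in place of the gas phase raises the barrier, counted from the separated molecules, by 3.5 kcal/mol.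

That leaves the place where the step leads. The path has a reaction energy that comes to -34.5 kcal/mol in electronic energy between the minima at the two ends of the path at B3LYP-D3(BJ)/def2-SVP in the gas phase. The path also has a reaction energy that comes to -39.4 kcal/mol in electronic energy between the minima at the two ends of the path at ωB97M-V/def2-TZVP//B3LYP-D3(BJ)/def2-SVP in the gas phase. The step has a reaction energy that comes to -47.6 kcal/mol in electronic energy between the separate, relaxed molecules of the two sides at ωB97M-V/def2-TZVP//B3LYP-D3(BJ)/def2-SVP in the gas phase. The blind forecast of -31.0 kcal/mol for the reaction energy in electronic energy between the separate, relaxed molecules of the two sides at ωB97M-V/def2-TZVP//B3LYP-D3(BJ)/def2-SVP in the gas phase proved 16.6 kcal/mol too high.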